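`FC(F)(F)[C:4]([CH:7]=[CH2:9])=[CH2:5].C[N:6]=[O:2]>>C[N:6]1[CH2:9][CH:7]=[C:4](C(F)(F)F)[CH2:5][O:2]1`

`C[C:4]([CH:7]=[CH2:9])=[CH2:5].C[N:6]=[O:2]>>C[C:4]1=[CH:7][CH2:9][N:6](C)[O:2][CH2:5]1`

The pair shown is made of two reactions of a single class: from left to right as drawn, a hetero-Diels-Alder reaction of a diene with a heterodienophile each time.

One swap separates the two drawings: the group on C4 is trifluoromethyl in the trifluoromethyl member and methyl in the methyl member. On the left-hand side of each member stand two molecules: a diene with its double bonds at C4-C5 and C9-C7, and nitrosomethane with its double bond at N6-O2. On the right-hand side of each stands one molecule, a six-membered ring running N6, C9, C7, C4, C5, O2 and back to N6. That ring has two bonds the left-hand side lacks: C9-N6 forms and C5-O2 forms. No link between two atoms is gone entirely. Three double bonds are lost as double bonds: C4-C5 drops to a single bond, C9-C7 drops to a single bond, and N6-O2 drops to a single bond. C7-C4 rises to a double bond. Now the changed group. On the left-hand side it sits on C4, an inner carbon of the diene. On the right-hand side it sits on C4 as well, now a ring atom at the double bond C7-C4. In both members and on both sides, then, the group stands directly on an atom whose bonds change.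

For both members the reaction energy is taken between the separate, relaxed molecules of the two sides, right-hand side less left-hand side; the four numbers rest on the structures optimised in the gas phase; the reaction energies compared are electronic ones, from the single level B3LYP-D3(BJ)/def2-SVP; lower means more negative or less positive, and a lower member is named only where the two differ by more than 1.0 kcal/mol.

In the gas phase the trifluoromethyl member shows a reaction energy of -39.2 kcal/mol, the methyl member one of -37.2 kcal/mol; the two differ by 2.0 kcal/mol, with the trifluoromethyl member the lower.

Taken in a conductor-like polarizable continuum model of toluene, the reaction energy is -38.3 kcal/mol in the trifluoromethyl member's case and -36.4 kcal/mol in the methyl member's, so that the trifluoromethyl member lies 1.9 kcal/mol lower.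

The difference, the methyl member's reaction energy less the trifluoromethyl member's, is what a formal exchange would cost or give: the methyl member's reaction forwards together with the trifluoromethyl member's backwards.

From the gas phase to the conductor-like model of toluene, +0.9 kcal/mol is the shift of the trifluoromethyl member's reaction energy and +0.8 kcal/mol that of the methyl member's; the difference reads +2.0 kcal/mol in the gas phase and +1.9 kcal/mol in the conductor-like model of toluene and so changes by 0.1 kcal/mol.

For this class the count runs over 479 pairs, which draw on 470 reactions: this change of medium shifts a reaction energy by 1.1 kcal/mol and the difference within a pair by 0.3 kcal/mol, median sizes; in eight pairs out of ten the difference changes by at most 0.7 kcal/mol; 337 pairs can be ranked in the gas phase, and in the conductor-like model of toluene the ranking is unchanged in 324, reversed in none and lost, as too close, in 13; that count includes this pair.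

If the pair is a new one of this class, no correction is applied: the difference in the gas phase is taken over in the conductor-like model of toluene, and eight times out of ten that misses by 0.7 kcal/mol or less; in 324 of the 337 ranked pairs the lower member stays the same; single reaction energies are shifted at least twice as much, 1.1 kcal/mol against 0.3 kcal/mol in the median; what is measured is the change of medium, not the error of the continuum model.

The rule, applied to this pair, misses by 0.1 kcal/mol, within the 0.7 kcal/mol allowed; and the trifluoromethyl member keeps the lower reaction energy from the gas phase to the conductor-like model of toluene.

How often such an estimate holds was counted on some computed cases of the class; for further cases it may hold less often.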